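The methoxy member is drawn as `COC(=O)[N-:6][N+:1](C)=[CH2:8].c1cc([C:7]#[CH:5])ccn1>>COC(=O)[N:6]1[N:1](C)[CH2:8][C:7](c2ccncc2)=[CH:5]1`, and the trifluoromethyl member as `C[N+:1](=[CH2:8])[N-:6]C(=O)C(F)(F)F.c1cc([C:7]#[CH:5])ccn1>>C[N:1]1[CH2:8][C:7](c2ccncc2)=[CH:5][N:6]1C(=O)C(F)(F)F`.

Taken from left to right as drawn, each of the two reactions is a 1,3-dipolar cycloaddition of an azomethine imine to an alkyne.

One group separates the two reactions: the acyl carbon bonded to N6 carries a methoxy group in the methoxy member and a trifluoromethyl group in the trifluoromethyl member. Two molecules stand on the left-hand side of each reaction. One is the azomethine imine, with its methylene carbon C8 double-bonded to N1; N1 also bears a methyl group and a formal positive charge, and N6, bonded to N1, bears the acyl group and a formal negative charge. The other is the alkyne, a pyridine ring with an ethynyl group opposite the ring nitrogen: C7 is the alkyne carbon bonded to the pyridine ring, and C5 is the terminal alkyne carbon. The right-hand side of each reaction is one neutral molecule with a five-membered ring. That ring consists of N6, N1, C8, C7 and C5, in this sequence around the ring. In both members the bonds C8-C7 and N6-C5 form, and no bond breaks. C8-N1 drops to a single bond, and C7-C5, drawn as a triple bond on the left, is a double bond on the right. On both sides the changed group is one atom away from N6: it is bonded to the acyl carbon, and that carbon is bonded to N6. On the right-hand side N6 is a ring atom, and the acyl group stands outside the ring.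

The four numbers rest on the structures optimised at B3LYP-D3(BJ)/def2-SVP; for both members the reaction energy is taken between the separate, relaxed molecules of the two sides, right-hand side less left-hand side; reaction energies are ranked with their signs, the more negative being the lower, and not ranked at 1.0 kcal/mol or less apart; gas phase and electronic energy are common to the four reaction energies.

The methoxy member has a reaction energy of -67.0 kcal/mol at B3LYP-D3(BJ)/def2-SVP, the trifluoromethyl member one of -62.3 kcal/mol; the two differ by 4.7 kcal/mol, with the methoxy member the lower.

At B3LYP-D3(BJ)/def2-TZVP, -58.4 kcal/mol is computed as the reaction energy of the methoxy member, -53.6 kcal/mol as that of the trifluoromethyl member; the two differ by 4.8 kcal/mol, with the methoxy member the lower.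

The trifluoromethyl member's reaction energy less the methoxy member's equals the energy of an exchange on paper, in which the trifluoromethyl member's reaction runs forwards and the methoxy member's backwards.

The shifts from B3LYP-D3(BJ)/def2-SVP to B3LYP-D3(BJ)/def2-TZVP are +8.6 kcal/mol (the methoxy member) and +8.7 kcal/mol (the trifluoromethyl member): the difference goes from +4.7 kcal/mol to +4.8 kcal/mol, a change of 0.1 kcal/mol.

The count for this class covers 263 pairs built from 257 reactions: by size, reaction energies shift by 9.1 kcal/mol in the median and differences change by 0.4 kcal/mol; eight in ten differences change by no more than 0.8 kcal/mol; for the 197 pairs that can be ranked at B3LYP-D3(BJ)/def2-SVP, the ranking at B3LYP-D3(BJ)/def2-TZVP is the same in 189, reversed in none and too close to call in 8; this pair is one of the pairs counted for the class.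

Looking ahead to the next pair of this class, take the difference as it stands at B3LYP-D3(BJ)/def2-SVP and use that value at B3LYP-D3(BJ)/def2-TZVP: eight pairs out of ten stay within 0.8 kcal/mol; in 189 of the 197 ranked pairs the lower member stays the same; single reaction energies are shifted at least twice as much, 9.1 kcal/mol against 0.4 kcal/mol in the median; the 0.8 kcal/mol reflects how the differences scatter, not how accurate either level is.

Carried over unchanged, this pair's difference would be off by 0.1 kcal/mol, within the 0.8 kcal/mol allowed; the ranking is the same both times: the methoxy member lies lower at B3LYP-D3(BJ)/def2-SVP and at B3LYP-D3(BJ)/def2-TZVP.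

How often such an estimate holds was counted on some computed cases of the class; for further cases it may hold less often.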